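How high is the barrier for this pair of molecules, and what does its transition state look like?

Let us take this slowly, and begin with what the forecaster could see, and what not. The forecaster saw the structures, the bonds that change and the setting of the calculation, and it saw none of the calculation's numbers. The step as drawn is `COC(=O)C[N+:3](=[CH2:6])[O-:5].C/[CH:4]=[CH:2]\CC#N>>COC(=O)C[N:3]1[CH2:6][C@H:4](C)[C@H:2](CC#N)[O:5]1`. The step drawn here, read from left to right, is a 1,3-dipolar cycloaddition of a nitrone to an alkene. Partner A is `[CH2:6]=[N+:3]([O-:5])CC(=O)OC`, which bears N3, O5 and C6, and partner B is `C/[CH:4]=[CH:2]\CC#N`, which bears C2 and C4.

Read the drawing first, as anyone can. In partner A, N3 carries the formal positive charge and is double-bonded to C6. O5 is attached to N3 and carries the formal negative charge, and the third substituent on N3 is a methylene bearing the methyl ester group. In partner B, C4 and C2 share the double bond in a cis arrangement. C4 bears a methyl group and C2 bears a cyanomethyl group. Two new bonds form, C6-C4 and O5-C2. C6-N3 drops to a single bond, and C4-C2 drops to a single bond. The product has a ring of five atoms, O5, N3, C6, C4 and C2, and the ester arm stays on N3.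

Now the reasoning from those structures alone. The forecaster reasoned that the groups on partner B would not conjugate with the double bond. It thought that little frontier-orbital polarization would be there to exploit. It expected the cis substitution to add pressure at both ends of the alkene. From these points the forecaster inferred its figure for the barrier above the complex of the two partners.

For the lengths, the forecaster reasoned that the nitrone carbon C6 would carry the larger frontier-orbital coefficient. It reasoned that the electronegative O5 would be less prone to partial bonding at long range. It thought that the lone methyl on C4 would favour engagement at that carbon. The forecaster concluded that C6-C4 would be the shorter distance at the transition state and that O5-C2 would be the longer one. The forecaster pictured both forming bonds still stretched beyond their final lengths. It concluded that the transition state would lie in the central region of the path.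

Now we can open the calculation and go through it item by item, starting with the geometry. The optimised transition state has C6-C4 measuring 2.10 Å at the transition state. The forecast of 2.20 Å for C6-C4 came out 0.10 Å too long, which counts as a hit. For the new carbon-oxygen bond, the same structure shows O5-C2 measuring 2.15 Å. The forecast of 2.40 Å for O5-C2 came out 0.25 Å too long. The finished ring has C6-C4 measuring 1.54 Å at the product end of the path and O5-C2 measuring 1.44 Å.

Lengths alone leave open how far the bonding has come, so we need one more kind of number. Charges are IAO charges and bond orders are Wiberg bond orders in the IAO basis, at B3LYP-D3(BJ)/def2-SVP. Along the path the bonds change in one stage. At the saddle point the calculation finds C6-C4 with a bond order of 0.44 at the transition state and O5-C2 with a bond order of 0.34. The bonds of the old framework stand at C6-N3 with a bond order of 1.33, C4-C2 with a bond order of 1.46 and N3-O5 with a bond order of 1.21. The bond order of O5-C2 at the transition state, 0.34, is smaller than that of C6-C4, 0.44. Measured against the whole path, C6-C4 has made 44% of its change in bond order at the transition state, and O5-C2 has made 36% of its change in bond order. On average the two forming bonds stand at 40% of their change in bond order. On the look of the transition state: the blind forecast that the transition state would be central holds: this is a central transition state.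

Look next at the atoms at the ends of the new bonds. Compare C6 with a charge of -0.26 e at the reactant end of the path with C6 with a charge of -0.18 e at the transition state. The oxygen shows O5 with a charge of -0.49 e at the reactant end of the path and O5 with a charge of -0.44 e at the transition state. On the alkene side there is C4 with a charge of -0.13 e at the reactant end of the path and C4 with a charge of -0.15 e at the transition state. Its partner atom has C2 with a charge of -0.13 e at the reactant end of the path and C2 with a charge of -0.07 e at the transition state.

Energy is the last question, and the one you opened with. The setting, unless another is named: electronic energy, ωB97X-D/def2-TZVP//B3LYP-D3(BJ)/def2-SVP, the gas phase, with a barrier measured from the complex of the two partners. Over the step as a whole the calculation arrives at a reaction energy that comes to -24.4 kcal/mol in electronic energy between the minima at the two ends of the path at ωB97X-D/def2-TZVP//B3LYP-D3(BJ)/def2-SVP in the gas phase. Reaching the shape of the transition state costs each partner something. The electronic distortion energy of partner B at B3LYP-D3(BJ)/def2-SVP in the gas phase, 12.0 kcal/mol, is smaller than that of partner A, 15.6 kcal/mol. Set against these costs stands an electronic interaction energy of -23.4 kcal/mol between the two distorted partners at the transition state at B3LYP-D3(BJ)/def2-SVP in the gas phase. The 15.6 kcal/mol of electronic energy to distort partner A, the 12.0 kcal/mol of electronic energy to distort partner B and the electronic interaction energy of -23.4 kcal/mol between them add up to the barrier of 4.2 kcal/mol in electronic energy above the separated molecules at B3LYP-D3(BJ)/def2-SVP in the gas phase. For the height you asked about, the calculation gives a 20.4 kcal/mol barrier in electronic energy above the complex of the two partners at ωB97X-D/def2-TZVP//B3LYP-D3(BJ)/def2-SVP in the gas phase. The blind forecast of 15.5 kcal/mol for the barrier in electronic energy above the complex of the two partners at ωB97X-D/def2-TZVP//B3LYP-D3(BJ)/def2-SVP in the gas phase came out 4.9 kcal/mol too low.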